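Two substituents stand on reacting atoms here, an ester group on one reactant and a tert-butyl group on the other. In `COC(=O)[C:1]#[N+:7][S-:3]`, C1 carries the methyl ester group through its carbonyl carbon. Next to C1 stands N7, which bears a formal positive charge, and next to N7 stands S3, the end of the chain, which bears a formal negative charge. C1, N7 and S3 thus make a chain of three atoms, and the ester group is its one substituent. In `CC(C)(C)[C:4]#[CH:9]`, C4 carries the tert-butyl group, a carbon with three methyl groups on it, and C9 carries one hydrogen. This second reactant is a hydrocarbon with one triple bond, and its two ends are plainly different as drawn: one bears the tert-butyl group and the other a hydrogen.

The two molecules join at both ends of each reacting unit. C1-C4 forms between the carbon that bears the ester group and the carbon that bears the tert-butyl group, and S3-C9 forms between the sulfur end of the chain and the carbon that bears the hydrogen. These are the two new bonds of the step, and no atom leaves. C1-N7 and C4-C9, drawn as triple bonds in the reactants, are drawn as bonds of the ring in the product.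

The product, `COC(=O)[c:1]1[n:7][s:3][cH:9][c:4]1C(C)(C)C`, is an isothiazole: a five-membered ring of three carbons, one nitrogen and one sulfur, with the nitrogen and the sulfur bonded to each other. The ester group stays on C1, now a ring atom between N7 and C4. The tert-butyl group stays on C4, between C1 and C9. The hydrogen stays on C9, the ring atom next to S3.

A card of this reaction's class is counted over 59 reactions that we have computed ourselves, each with a path that joins its two ends; each is, as drawn, a 1,3-dipolar cycloaddition of a nitrile sulfide to an alkyne; all of them are computed here along the path that bonds the substituted carbon of the alkyne to the carbon end of the dipole, and vary in the group on the nitrile sulfide's carbon and in the group on the triple bond; this reaction, of which the same holds, is not among them. At ωB97M-V/def2-TZVP//B3LYP-D3(BJ)/def2-SVP in the gas phase, all energies are electronic; a barrier counts from the separated molecules. Eight of ten barriers of the card lie between 5.0 kcal/mol and 13.3 kcal/mol; the median, 6.8 kcal/mol, is the estimate for this reaction. With each member left out in turn, the median of the others misses its barrier by 3.2 kcal/mol on the mean and comes within two kcal/mol for 37% of them. Calculated, this reaction's barrier is 13.6 kcal/mol. This barrier lies over the upper end of the span in which eight of ten of the card's barriers lie. At 6.8 kcal/mol too low, the estimate's miss is larger than the card's mean error of 3.2 kcal/mol. At the saddle point, for C1-C4 eight of ten of the card's reactions have 2.31 Å to 2.45 Å; their median, the estimate, is 2.40 Å, and the calculation gives 2.46 Å, 0.06 Å from it; for S3-C9 eight of ten of the card's reactions have 2.55 Å to 2.75 Å; their median, the estimate, is 2.65 Å, and the calculation gives 2.66 Å, 0.01 Å from it. S3-C9 is the longer of the two forming bonds in the card's estimate and in the calculation alike. The saddle point is early, judged by how far the bond changes have come.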